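The bonds to be made and broken are read off the labels of `CCC[S:4][O:5][CH2:2][C:6]#[C:1]C(F)(F)F>>CCC[S@@:4](=[O:5])[C:1](C(F)(F)F)=[C:6]=[CH2:2]`: C1-S4 is new on the right, and C2-O5 is gone. The step drawn here, read from left to right, is a [2,3]-sigmatropic rearrangement of a propargylic sulfenate to an allenyl sulfoxide. The reactant is `CCC[S:4][O:5][CH2:2][C:6]#[C:1]C(F)(F)F`. In it, S4 carries a propyl group and is singly bonded to O5. O5 is joined to C2, a methylene carbon with two hydrogens. C2 is bonded to C6, and C6 is triply bonded to C1, which carries the trifluoromethyl group. Read along the chain, S4, O5, C2, C6 and C1 are five consecutive atoms, with S4 and C1 at its two ends. The product is `[CH2:2]=[C:6]=[C:1]([S@:4](=[O:5])CCC)C(F)(F)F`, an allene in which C6 stands between two double bonds and bears no substituent, while C2 is the terminal methylene end. C6-C2 rises to a double bond. C1-C6, triple in the reactant, is a double bond in the product. O5-S4 rises to a double bond, which gives the sulfoxide group. S4 is bonded in the product to the propyl group, to O5 and to C1, and it is drawn as a stereocentre with a defined configuration; the reactant has no stereocentre as drawn. Electronic energies in the gas phase are used throughout; a reaction energy is the difference between the reactant and the product, each at its lowest located minimum; both levels are run on one set of geometries, from B3LYP-D3(BJ)/def2-SVP. This step's reaction energy is 2.4 kcal/mol at B3LYP-D3(BJ)/def2-SVP and -9.3 kcal/mol at B3LYP-D3(BJ)/def2-TZVP, a shift of -11.7 kcal/mol; the two levels give the reaction energy opposite signs. Over 89 counted steps of this class, the shift has a median of -11.8 kcal/mol, eight of ten from -12.8 kcal/mol to -11.3 kcal/mol; this step, one of those counted, lies inside that span. On a further step of the class, take 11.8 kcal/mol off its reaction energy at B3LYP-D3(BJ)/def2-SVP to estimate the one at B3LYP-D3(BJ)/def2-TZVP, with a margin of 1.0 kcal/mol (how far the span above reaches from its median); it is the shift's spread that the margin measures: how near either level comes to the true value is another matter. On this step: 2.4 kcal/mol less 11.8 kcal/mol gives -9.4 kcal/mol, against -9.3 kcal/mol at B3LYP-D3(BJ)/def2-TZVP, 0.1 kcal/mol away, inside the margin.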